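`Clc1ccc([C@@H:4]([O:6][CH:2]=[CH2:1])[CH:9]=[CH2:3])cc1`

Two bonds carry the step: C1-C3 forms and O6-C4 breaks. In the starting ether `Clc1ccc([C@@H:4]([O:6][CH:2]=[CH2:1])[CH:9]=[CH2:3])cc1`, O6 links the vinyl unit C2, C1 to the carbon C4, and C4 also bears the chlorophenyl ring and the second vinyl unit C9, C3. The two methylene ends, C1 and C3, stand at the termini of a chain of six atoms that runs C1, C2, O6, C4, C9, C3. Joining the termini while the middle of the chain is cut moves both double bonds by one place. C2-O6 rises to a double bond and C4-C9 rises to a double bond. C1-C2 drops to a single bond and C9-C3 drops to a single bond. The outcome is the aldehyde `Clc1ccc(/[CH:4]=[CH:9]/[CH2:3][CH2:1][CH:2]=[O:6])cc1`, in which the new alkene C4, C9 is attached directly to the aryl ring and the stereocentre at C4 is gone. At the saddle point the reacting atoms form a ring of six atoms, and the optimised shape is a boat. The saddle point and the minima on both sides were optimised at B3LYP-D3(BJ)/def2-SVP, and every further level enters as a single point on those structures. How high is the climb from the ether to this ring, and what energy separates the aldehyde from the ether? By how much does each answer depend on the level that is named with it? A convention for the energies is needed here: barriers are counted from the reactant at its lowest located minimum; unless something else is named they are given in electronic energy, in the gas phase, at B3LYP-D3(BJ)/def2-SVP. For the climb the optimisation level yields a 26.9 kcal/mol barrier in electronic energy above the reactant at its lowest located minimum at B3LYP-D3(BJ)/def2-SVP in the gas phase. The balance of the two sides comes out as a reaction energy of -21.5 kcal/mol in electronic energy between the separate, relaxed molecules of the two sides at B3LYP-D3(BJ)/def2-SVP in the gas phase. The next level keeps the name of the method and exchanges the basis set, and the calculation then finds a 26.0 kcal/mol barrier in electronic energy above the reactant at its lowest located minimum at B3LYP-D3(BJ)/6-31G(d)//B3LYP-D3(BJ)/def2-SVP in the gas phase. As for the difference, going from B3LYP-D3(BJ)/def2-SVP to B3LYP-D3(BJ)/6-31G(d)//B3LYP-D3(BJ)/def2-SVP, in electronic energy in the gas phase, moves the barrier, counted from the reactant at its lowest located minimum, by 0.8 kcal/mol, which counts as about the same. The two sides are separated there by a reaction energy of -22.2 kcal/mol in electronic energy between the separate, relaxed molecules of the two sides at B3LYP-D3(BJ)/6-31G(d)//B3LYP-D3(BJ)/def2-SVP in the gas phase. A third level, differing in both parts of its name, assigns the same saddle point a 36.1 kcal/mol barrier in electronic energy above the reactant at its lowest located minimum at M06-2X/def2-TZVP//B3LYP-D3(BJ)/def2-SVP in the gas phase. Set against the starting value, going from B3LYP-D3(BJ)/def2-SVP to M06-2X/def2-TZVP//B3LYP-D3(BJ)/def2-SVP, in electronic energy in the gas phase, raises the barrier, counted from the reactant at its lowest located minimum, by 9.2 kcal/mol. Its value for the whole step is a reaction energy of -18.4 kcal/mol in electronic energy between the separate, relaxed molecules of the two sides at M06-2X/def2-TZVP//B3LYP-D3(BJ)/def2-SVP in the gas phase. The fourth level delivers a 33.5 kcal/mol barrier in electronic energy above the reactant at its lowest located minimum at ωB97X-D/6-311+G(d,p)//B3LYP-D3(BJ)/def2-SVP in the gas phase. Here going from B3LYP-D3(BJ)/def2-SVP to ωB97X-D/6-311+G(d,p)//B3LYP-D3(BJ)/def2-SVP, in electronic energy in the gas phase, raises the barrier, counted from the reactant at its lowest located minimum, by 6.6 kcal/mol. For ether and aldehyde the single points give a reaction energy of -22.1 kcal/mol in electronic energy between the separate, relaxed molecules of the two sides at ωB97X-D/6-311+G(d,p)//B3LYP-D3(BJ)/def2-SVP in the gas phase.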